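`COc1cccc([C@@:2]2(C)[CH:9]=[CH:3][CH2:4][S:7]2(=O)=O)c1`

C2 carries a methyl group and a phenyl ring with a methoxy group meta to C2; it is also bonded to S7 and C9. S7 carries two oxygens, each by a double bond, and its other carbon partner, C4, is a methylene group. The reaction as drawn is `COc1cccc([C@@:2]2(C)[CH:9]=[CH:3][CH2:4][S:7]2(=O)=O)c1>>COc1cccc(/[C:2](C)=[CH:9]\[CH:3]=[CH2:4])c1.O=[S:7]=O`. As drawn, from left to right, this step is a cheletropic loss of sulfur dioxide from a 3-sulfolene to a diene.

What is the molecule on the left? The sulfur-bearing ring of `COc1cccc([C@@:2]2(C)[CH:9]=[CH:3][CH2:4][S:7]2(=O)=O)c1` has five members, four carbons and one sulfur. Its atoms run C2, C9, C3, C4, S7, with a double bond between C9 and C3, each of which bears one hydrogen. C2 bears no hydrogen and is a stereocentre.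

What stands on the right? There are two molecules: the diene `COc1cccc(/[C:2](C)=[CH:9]\[CH:3]=[CH2:4])c1` and sulfur dioxide `O=[S:7]=O`, which holds S7 and the two oxygens. The carbon chain of the diene runs C2, C9, C3, C4, and C4 is its methylene end. On the double bond between C2 and C9, the aryl ring and C3 are drawn on the same side, with the methyl group on the opposite side.

Which bonds are gone? C2-S7 breaks and C4-S7 breaks.

Which bonds are new? The drawing has no new bond between atoms that were apart. Within the carbon chain, C2-C9 rises to a double bond, C3-C4 rises to a double bond, and C9-C3 drops to a single bond.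

Both levels are run on one set of geometries, from B3LYP-D3(BJ)/def2-SVP; reaction energies are differences between the separate, relaxed molecules of the two sides; all energies are electronic energies in the gas phase. For this step the calculation gives a reaction energy of 7.3 kcal/mol at B3LYP-D3(BJ)/def2-SVP and of 8.6 kcal/mol at B3LYP-D3(BJ)/def2-TZVP, a shift of +1.3 kcal/mol. In this class, with 493 steps counted, the shift has a median of +4.1 kcal/mol, eight of ten from +2.3 kcal/mol to +5.6 kcal/mol; this step, one of those counted, lies under that span. On a further step of the class, its reaction energy at B3LYP-D3(BJ)/def2-SVP plus 4.1 kcal/mol stands for the one at B3LYP-D3(BJ)/def2-TZVP; the margin is 1.8 kcal/mol, as far as that span reaches from the median; the margin is on the shift between the two levels alone, not on how accurate either level is. For this step the rule yields 7.3 kcal/mol plus 4.1 kcal/mol, that is 11.4 kcal/mol; at B3LYP-D3(BJ)/def2-TZVP the calculation gives 8.6 kcal/mol; the difference, 2.8 kcal/mol, is outside the margin.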